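`CCOC(=O)[C:3]1=[C:8](C)[CH2:6][O:9][C:5](=O)[CH2:2]1`

An ethyl ester group sits on C3 and a methyl group on C8, the two ends of the ring double bond, in the step `CCOC(=O)[C:3]1=[C:8](C)[CH2:6][O:9][C:5](=O)[CH2:2]1>>CCOC(=O)[C:3]([C:8](C)=[CH2:6])=[CH2:2].O=[C:5]=[O:9]`. C2 is a methylene carbon between C3 and the ring carbonyl carbon C5, and C6 is a methylene carbon between C8 and the ring oxygen O9. The ring as drawn has six members. As drawn, from left to right, this step is a retro-hetero-Diels-Alder loss of carbon dioxide from a 3,6-dihydro-2-pyranone to a diene. Two bonds break, C2-C5 and C6-O9. C2-C3 rises to a double bond, C8-C6 rises to a double bond and O9-C5 rises to a double bond, and C3-C8 drops to a single bond. C5 leaves with O9 and its carbonyl oxygen as `O=C=O`, and the ester group stays on C3 and the methyl group on C8 in `C=C(C)C(=C)C(=O)OCC`.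

How high does the saddle point between these structures stand? From which point is that height counted, and how far does the number move when the same geometries are taken to other levels? For all that follows, energies are given in electronic energy at ωB97M-V/def2-TZVP//B3LYP-D3(BJ)/def2-SVP in the gas phase, unless something else is named, and a barrier is counted from the reactant at its lowest located minimum. The calculation finds a barrier in electronic energy above the reactant at its lowest located minimum at ωB97M-V/def2-TZVP//B3LYP-D3(BJ)/def2-SVP in the gas phase that comes to 50.5 kcal/mol. The path itself offers a second starting point, and the count from there comes out as a barrier in electronic energy above the minimum at the reactant end of the path at ωB97M-V/def2-TZVP//B3LYP-D3(BJ)/def2-SVP in the gas phase that comes to 50.5 kcal/mol.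

Now the level of theory, with the structures left as they are. The barrier in electronic energy above the reactant at its lowest located minimum in the gas phase, always with the saddle point and the minima on both sides as optimised at B3LYP-D3(BJ)/def2-SVP, comes to 44.7 kcal/mol at B3LYP-D3(BJ)/def2-SVP, 50.9 kcal/mol at M06-2X/6-311+G(d,p), 52.9 kcal/mol at ωB97X-D/def2-SVP, 49.5 kcal/mol at ωB97X-D/def2-TZVP and 50.5 kcal/mol at ωB97M-V/def2-TZVP. Each entry can also be set beside the value from the level that optimised the structures. Taking these in turn, set against B3LYP-D3(BJ)/def2-SVP, M06-2X/6-311+G(d,p)//B3LYP-D3(BJ)/def2-SVP raises the barrier, counted from the reactant at its lowest located minimum, by 6.2 kcal/mol, both in electronic energy in the gas phase. Then set against B3LYP-D3(BJ)/def2-SVP, ωB97X-D/def2-SVP//B3LYP-D3(BJ)/def2-SVP raises the barrier, counted from the reactant at its lowest located minimum, by 8.2 kcal/mol, both in electronic energy in the gas phase. In the same comparison, set against B3LYP-D3(BJ)/def2-SVP, ωB97X-D/def2-TZVP//B3LYP-D3(BJ)/def2-SVP raises the barrier, counted from the reactant at its lowest located minimum, by 4.9 kcal/mol, both in electronic energy in the gas phase.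

How does the end of the path, the diene `C=C(C)C(=C)C(=O)OCC` with `O=C=O`, stand against its start? The step comes out with a reaction energy of 1.2 kcal/mol in electronic energy between the minima at the two ends of the path at ωB97M-V/def2-TZVP//B3LYP-D3(BJ)/def2-SVP in the gas phase. The calculation also yields a reaction energy of 1.2 kcal/mol in electronic energy between the minima at the two ends of the path at B3LYP-D3(BJ)/def2-SVP in the gas phase.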